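Begin at the reactant end of the path, with the molecule as drawn and labelled: `N#C[C-:3]([N+:2](c1ccccc1)=[CH2:4])[C:6](C(F)(F)F)=[O:5]`. The full step, with the same labels, is `N#C[C-:3]([N+:2](c1ccccc1)=[CH2:4])[C:6](C(F)(F)F)=[O:5]>>N#C[C:3]1=[C:6](C(F)(F)F)[O:5][CH2:4][N:2]1c1ccccc1`. As drawn, from left to right, this step is a ring closure of an acyl azomethine ylide to a 4-oxazoline.

I make molecules, so I read the drawing atom by atom. N2 carries the phenyl ring and the formal positive charge, and it has a double bond to C4, a methylene end. N2 also has a single bond to C3. C3 carries the formal negative charge and the cyano group. C3 is joined to C6, and C6 carries the trifluoromethyl group and a double bond to O5. So the chain runs C4, N2, C3, C6, O5, and its two ends are C4 and O5. On the right of the arrow those two ends are bonded to each other. The product has a five-membered ring, and the formal charges are gone. The phenyl ring, the cyano group and the trifluoromethyl group stay on their atoms.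

Throughout, by bond order is meant the Wiberg bond order in the IAO basis, by charge the IAO charge. The new bond is C4-O5. In the drawing, C3-C6 rises to a double bond, N2-C4 drops to a single bond, and C6-O5 drops to a single bond.

What I want from the calculation is how high the climb is and where along the way its top lies. For the energies, unless something else is named, barriers are counted from the minimum at the reactant end of the path and given in electronic energy, in the gas phase, at B3LYP-D3(BJ)/def2-SVP. The path runs in one stage.

Look at C4 and O5, the two atoms of the new bond. 1% into the stretch of the path in which the bonds change, the electronic energy at B3LYP-D3(BJ)/def2-SVP in the gas phase stands at 7.8 kcal/mol above the minimum at the reactant end of the path; C4-O5 is 2.41 Å long (bond order 0.15).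

Where does the transition state lie? The transition state is reached at 44% of the stretch of the path in which the bonds change. How high is the barrier there? The calculation gives a 9.6 kcal/mol barrier at B3LYP-D3(BJ)/def2-SVP in the gas phase, in electronic energy, above the minimum at the reactant end of the path, and beside it stands an 8.0 kcal/mol barrier at ωB97M-V/def2-TZVP//B3LYP-D3(BJ)/def2-SVP in the gas phase, in electronic energy, above the minimum at the reactant end of the path. Is this transition state early or late? Judged by how far the bond change has come at the transition state, 32% (under 40% early, over 60% late), the transition state is early; the per cent of the stretch says where it lies on the way, which is another measure.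

Where on the way does C4-O5 reach its halfway mark? C4-O5 is half changed at 60% of the stretch of the path in which the bonds change.

Now look again at C4-O5, the bond that closes the ring. 98% into the stretch of the path in which the bonds change, the electronic energy at B3LYP-D3(BJ)/def2-SVP in the gas phase stands at 1.0 kcal/mol below the minimum at the reactant end of the path; C4-O5 is 1.49 Å long (bond order 0.85). The point at 98% of that stretch is not the path's end: its energy stands 2.2 kcal/mol above the minimum at the product end of the path. The step as a whole has a reaction energy of -3.2 kcal/mol at B3LYP-D3(BJ)/def2-SVP in the gas phase, in electronic energy, between the minima at the two ends of the path.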